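Selenium step, notes for later. Start at the reactant end of the path and write out the whole step: `C[Se@@:1](=[O:6])[CH2:9][CH2:8]C=O>>C[Se:1][OH:6].O=C[CH:8]=[CH2:9]`. As drawn, from left to right, this step is a selenoxide syn elimination.

Reading the left side: Se1 carries a methyl group, the oxygen O6 and the methylene carbon C9. C9 is joined to C8, and C8 carries H8 and a formyl group, so the chain runs from selenium through two carbons to the aldehyde carbon. The right side has two molecules. One keeps Se1, the methyl group and O6, and the former H8 is now bonded to O6: `C[Se]O`. The other keeps C8, C9 and the formyl group: `C=CC=O`.

So the bonds to track are these: H8-O6 forms, H8-C8 breaks and C9-Se1 breaks. C8-C9 rises to a double bond, and Se1-O6 drops to a single bond. That leaves one hydrogen that has to cross from C8 to O6, and one carbon-selenium bond that has to go. The drawing leaves the timing of these changes open, and their cost too. The optimised transition state is s-cis: the carbonyl group on C8 has its oxygen on the same side of its bond to C8 as the forming double bond C8-C9.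

Two conventions for these notes. Energies are given in electronic energy at B3LYP-D3(BJ)/def2-SVP in the gas phase, unless something else is named, and a barrier is counted from the minimum at the reactant end of the path. The bond orders are of Wiberg's kind, in the IAO basis.

Now to the path. Look at H8 with its two partners C8 and O6, and at C9-Se1. At 3% of the stretch of the path in which the bonds change the electronic energy at B3LYP-D3(BJ)/def2-SVP in the gas phase is 2.1 kcal/mol above the minimum at the reactant end of the path, with H8-O6 at 1.75 Å (bond order 0.11), H8-C8 at 1.13 Å (0.79), C9-Se1 at 2.09 Å (0.80).

Where does the transition state lie on this stretch? The transition state lies at 24% of the stretch of the path in which the bonds change. Judged by how far the bond changes have come, the transition state is early. The path runs in one stage.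

How high is that saddle point? The calculation gives a barrier of 9.1 kcal/mol in electronic energy above the minimum at the reactant end of the path at B3LYP-D3(BJ)/def2-SVP in the gas phase. Right beside it stands a barrier of 14.2 kcal/mol in electronic energy above the minimum at the reactant end of the path at ωB97M-V/def2-TZVP//B3LYP-D3(BJ)/def2-SVP in the gas phase.

Next, the timing of the hydrogen's crossing against the loss of the carbon-selenium bond. Do the bonds change together or one after the other? Along the path H8-C8 changes before C9-Se1, and along the path H8-O6 changes before C9-Se1. Along the path H8-C8 and H8-O6 change together.

Where does each bond reach the midpoint of its change? H8-O6 reaches half of its change at 24% of the stretch of the path in which the bonds change, H8-C8 reaches half of its change at 24% of that stretch, and C9-Se1 reaches half of its change at 49% of that stretch.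

Now C9-Se1 again, with H8 and O6 beside it. At 73% of the stretch of the path in which the bonds change the electronic energy at B3LYP-D3(BJ)/def2-SVP in the gas phase is 0.9 kcal/mol below the minimum at the reactant end of the path, with H8-O6 at 0.99 Å (bond order 0.79), H8-C8 at 1.95 Å (0.07), C9-Se1 at 2.61 Å (0.28). At 73% of that stretch the path is not yet at its end: the energy there lies 3.4 kcal/mol above the minimum at the product end of the path. The step as drawn comes out with a reaction energy of -4.3 kcal/mol in electronic energy between the minima at the two ends of the path at B3LYP-D3(BJ)/def2-SVP in the gas phase.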